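The groups at the reacting atoms can be read straight off the drawn reaction, `N#Cc1cccc([C@@H:3]2[CH:2]=[CH:7][CH:9]=[CH:5]2)c1>>N#Cc1cccc([C:3]2=[CH:2][CH:7]=[CH:9][CH2:5]2)c1`. The reactant, `N#Cc1cccc([CH:3]2[CH:2]=[CH:7][CH:9]=[CH:5]2)c1`, is a cyclopentadiene with one substituent, and the product, `N#Cc1cccc([C:3]2=[CH:2][CH:7]=[CH:9][CH2:5]2)c1`, is an isomer of it. The carbon ring of the reactant has five members. On the left of the arrow, C3 is the saturated ring carbon: it carries H3 and a phenyl ring, and that phenyl ring bears a cyano group meta to its link with C3. This aryl group is the one substituent on the ring. The neighbours of C3 in the ring are C2 and C5, and each of these is a carbon of a double bond carrying one hydrogen. C7 and C9, the two remaining ring atoms, likewise carry one hydrogen each and stand between C2 and C5.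

The step drawn here, read from left to right, is a [1,5]-sigmatropic hydrogen shift.

The atom that moves is H3. In the reactant it is bonded to C3, and in the product it is bonded to C5, which is a direct ring neighbour of C3 in both structures. H3-C3 breaks and H3-C5 forms, and these are the only two bonds drawn as made or lost. The ring keeps its five carbons, and the aryl group stays on C3.

The double bonds of the ring shift in the same step. The reactant has its double bonds at C2-C7 and C9-C5. C2-C7 drops to a single bond, and C9-C5 drops to a single bond. C3-C2 rises to a double bond, and C7-C9 rises to a double bond. The product therefore has C3 as a carbon of a double bond, bearing the aryl group and carrying no hydrogen. C5 has become a methylene carbon, holding the former H3 beside the hydrogen it already carried. C2, C7 and C9 each keep their one hydrogen. The phenyl ring and its cyano group take part in none of the drawn bond changes.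

How far a bond has come means the share that it has made of its change in Wiberg bond order between the path's two ends; energies are electronic, at B3LYP-D3(BJ)/def2-SVP, in the gas phase, counted from the minimum at the reactant end of the path.

23.5 kcal/mol up to the saddle point, -7.4 kcal/mol from end to end of the path.

At the saddle point H3-C5 measures 1.34 Å (bond order 0.40) and H3-C3 measures 1.29 Å (bond order 0.46).

There the two forming and breaking bonds have come 47% of their way on the mean; in its class, 508 steps computed alike, the median is 49% and eight of ten lie between 47% and 51%: this step lies at the lower edge of that span, within a point of its end.

Halved at the median of their reaction energies, -3.4 kcal/mol, these steps show a median of 49% at the saddle points of the half with the lower reaction energies and of 50% in the other half: within a point of each other: in this class the two halves do not part; this step is of the half with the lower reaction energies.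

Three classes, computed alike and ordered by their median reaction energies, each with that median and, behind it, the median of how far the bonds have come at its saddle points: a 1,3-dipolar cycloaddition of a nitrone to an alkyne, 223 steps: -43.3 kcal/mol, 31%; a 6 pi electrocyclic ring closure, 174 steps: -22.7 kcal/mol, 40%; this step's class, 508 steps: -3.4 kcal/mol, 49%.

On a next step of this step's class allow for 2 points to either side of the class's median: eight of ten or more of its steps lie within that.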